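`[Pd+:5]<-1([C@@H:1]([CH2:4]c2ccc(-c3occ(n3)-c3c[nH]c4c3cccc4)cc2)C(=O)OC)<-[P:2](C)(C)c2ccccc2[P:6]1(C)C`

Your organic partner is an alkyl chain held on palladium through C1, the carbon that bears the methyl ester. Its neighbour C4 carries H4 and a benzene ring substituted at opposite corners. That ring meets an oxazole at the carbon between the oxazole oxygen and nitrogen, and the oxazole carbon next to its nitrogen carries an indole, joined through the indole carbon one atom removed from the ring nitrogen. Here is the step, start and end: `[Pd+:5]<-1([C@@H:1]([CH2:4]c2ccc(-c3occ(n3)-c3c[nH]c4c3cccc4)cc2)C(=O)OC)<-[P:2](C)(C)c2ccccc2[P:6]1(C)C>>[PdH+:5]<-1<-2(<-[CH:4](=[CH:1]2C(=O)OC)c2ccc(-c3nc(-c4c[nH]c5c4cccc5)co3)cc2)<-[P:2](C)(C)c2ccccc2[P:6]1(C)C`. In kind, the step is a beta-hydride elimination at cationic palladium. What sits on the metal? At the start Pd5 bears bis(dimethylphosphino)benzene. Though it is not drawn, at the start H4 and C4 are already held by Pd5, an agostic contact. The complex is a cation with one charge, treated without a counterion. As drawn, Pd5-H4 forms, and C4-H4 breaks; C4 joins Pd5 as part of the bound alkene. Behind the energies and geometries stands the neural network potential OrbMol v2.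

The forecaster had the kind of step, the drawing and a short note on the start, and no number. It reasoned that the start was already far along the path, with H4 held on a cationic metal, and that the step needed no ligand loss, only a small rotation and contraction of the four-membered ring of Pd5, C1, C4 and H4, a motion the rigid, strongly donating chelate suited well. It therefore looked for a barrier of only modest height, put a little above that of a plain alkyl by the firmly held, ester-bearing C1, with the benzylic position of C4 helping cleavage slightly, while the aryl arm with its oxazole and indole stayed a remote bystander. At the end it saw the new hydride opposite P2, two strong donors facing each other, and an electron-poor alkene held only moderately while losing some conjugation, so it judged the end form modestly uphill, with the saddle only slightly above it. That made the saddle late, with Pd5-H4 almost a full hydride bond and C4-H4 well broken.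

What did the calculation find? OrbMol v2 aims to copy ωB97M-V/def2-TZVPD; a small network taught at this level on like steps corrected its electronic energies. How are the energies counted? Barriers start from the starting form, in gas-phase electronic energy. The step needs a climb of 4.7 kcal/mol to the saddle point. A single initial conformer lies behind the barrier. The guess for the barrier, 5.5 kcal/mol, came out 0.8 kcal/mol too high. The step ends 2.8 kcal/mol above its start. On the end minus the start the forecaster said 4.0 kcal/mol, which is 1.2 kcal/mol too high.

Now look at the atoms in motion. C4-H4 is 1.20 Å before the step and 1.73 Å in the transition structure. The guess of 1.50 Å for C4-H4 in the transition state ended up 0.23 Å too short. Pd5-H4 passes from 1.59 Å in the transition structure to 1.58 Å after the step. The guess of 1.61 Å for Pd5-H4 at the transition state turned out 0.02 Å too long. Pd5-C4 goes from 2.32 Å before the step to 2.30 Å at the saddle point. At the transition state Pd5-C1 measures 2.15 Å; it is 2.05 Å before the step and 2.28 Å after the step. C1-C4 is 1.41 Å at the saddle point, against 1.49 Å before the step and 1.37 Å after the step. Before the step Pd5-P6 is 2.32 Å, at the saddle point 2.27 Å, after the step 2.22 Å. Pd5-P2 goes from 2.25 Å before the step to 2.31 Å at the saddle and to 2.34 Å after the step.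

What does the end form look like? The bound alkene ends with its two groups on opposite sides of the double bond. On Pd5, C1 lies opposite P6 at the start and the former H4 opposite P2 at the end, and no rearranged form was examined. How far can you trust the energies? One barrier of the step, forward or back, lies near the method's error. Zero-point energy is missing from the electronic energies, while a hydrogen moves in this step.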